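Question: how does the five-membered lactam `O=[C:5]1C[CH:1]=[CH:2][NH:4]1` rearrange to `[H]/[N:4]=[CH:2]/[C@H:1]1C[C:5]1=O`, where along the path does the transition state lie, and how high is the barrier?

Start with the groups on the reacting atoms. C5 is a carbonyl carbon, bonded to its oxygen, to the ring nitrogen N4 and to a methylene group. N4 carries one hydrogen and is bonded to C2. C2 and C1 share the ring's double bond, and C1 is bonded to the same methylene group as C5. In the product C5, C1 and that methylene carbon make up a three-membered ring that keeps the carbonyl oxygen, and C1 bears an imine group as a side chain. So four bonds are involved. C5-C1 forms. C5-N4 breaks. C2-N4 rises to a double bond. C1-C2 drops to a single bond. The four reacting atoms form a ring of four in the transition state.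

From the structures alone, the forecaster reasoned that the acyl carbon would have to let go of the nitrogen while still distant from its new carbon partner. It expected the amide bond to give way easily to no one, since the nitrogen lone pair would have to be redirected toward C2. The forecaster judged that the three-membered ketone should be much poorer in energy terms than the lactam, so the transition state should look like the product. It expected no intermediate on the way and a single continuous motion. The barrier was expected to be very large, since the forecaster thought that several costs would fall due at once.

Two conventions are needed for the path: by bond order is meant the Wiberg bond order in the IAO basis, and what follows is electronic energy at B3LYP-D3(BJ)/def2-SVP in the gas phase wherever nothing else is named, with each barrier counted from the minimum at the reactant end of the path.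

Look at the amide bond and at the gap between the two carbons: 25% into the stretch of the path in which the bonds change, the energy at B3LYP-D3(BJ)/def2-SVP stands at 38.6 kcal/mol; C5-C1 is 2.22 Å long (bond order 0.06), C5-N4 is 1.71 Å long (0.77).

Next look at the top of the path. At this level the calculation gives a barrier of 70.8 kcal/mol in electronic energy above the minimum at the reactant end of the path at B3LYP-D3(BJ)/def2-SVP in the gas phase, and beside it a barrier of 69.9 kcal/mol in electronic energy above the minimum at the reactant end of the path at ωB97M-V/def2-TZVP//B3LYP-D3(BJ)/def2-SVP in the gas phase. On its height: the blind forecast of 68.0 kcal/mol for the barrier in electronic energy above the minimum at the reactant end of the path at B3LYP-D3(BJ)/def2-SVP in the gas phase came out 2.8 kcal/mol too low. On its place along the path: the blind forecast that the transition state would be late holds: this is a late transition state.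

Beyond the top, look at the closing three-membered ring: 97% into the stretch of the path in which the bonds change, the energy at B3LYP-D3(BJ)/def2-SVP stands at 58.9 kcal/mol; C5-C1 is 1.61 Å long (bond order 0.78), C5-N4 is 2.57 Å long (0.06).

On the sequence of the two bonds: the blind forecast that C5-N4 would change before C5-C1 along the path holds: along the path C5-C1 lags behind C5-N4. On the shape of the path: the forecast that the path would run in one stage holds: along the path the bonds change in one stage.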